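What does the drawing settle before any calculation is consulted? The step as drawn is `N#C[c:9]1[cH:6][cH:2]o[cH:4]1.O=C1C=CC(=O)[CH:8]=[C:7]1Br>>N#C[C:9]1=[CH:6][C@@H:2]2O[C@H:4]1[C@H:8]1C(=O)C=CC(=O)[C@@:7]21Br`. In the five-membered ring on the left, a cyano group stands on C9, and C9 is bonded to C4, a reacting atom. The ring oxygen is bonded to both reacting carbons of that ring, C2 and C4. In the six-membered ring of the partner, bromine stands on C7 and hydrogen on C8, and each of these two carbons has a carbonyl carbon as a neighbour. Two bonds form, C2-C7 and C4-C8. C7-C8 drops to a single bond, and C6-C9 rises to a double bond.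

As drawn, from left to right, this step is a Diels-Alder reaction.

What has to be known before a barrier can be quoted? The level comes first. The saddle point and the minima on both sides were optimised at B3LYP-D3(BJ)/def2-SVP, and every other level here is a single point on those geometries. At the saddle point the reacting atoms form a ring of six atoms, and the transition state is exo. Two questions stay open: how high is the barrier, and what becomes of its number from one level to another?

The setting, unless another is named: electronic energy, B3LYP-D3(BJ)/def2-SVP, the gas phase, with a barrier measured from the separated molecules. For this step the calculation arrives at a barrier that comes to 15.0 kcal/mol above the separated molecules, in electronic energy at B3LYP-D3(BJ)/def2-SVP in the gas phase, and at a reaction energy of -5.9 kcal/mol between the separate, relaxed molecules of the two sides, in electronic energy at B3LYP-D3(BJ)/def2-SVP in the gas phase.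

What comes out at B3LYP-D3(BJ)/def2-TZVP, where the basis set is the one thing changed? This single point carries a barrier that comes to 19.4 kcal/mol above the separated molecules, in electronic energy at B3LYP-D3(BJ)/def2-TZVP//B3LYP-D3(BJ)/def2-SVP in the gas phase, along with a reaction energy of -1.0 kcal/mol between the separate, relaxed molecules of the two sides, in electronic energy at B3LYP-D3(BJ)/def2-TZVP//B3LYP-D3(BJ)/def2-SVP in the gas phase. From B3LYP-D3(BJ)/def2-SVP to B3LYP-D3(BJ)/def2-TZVP//B3LYP-D3(BJ)/def2-SVP the barrier, counted from the separated molecules, rises by 4.4 kcal/mol; both barriers are in electronic energy in the gas phase.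

Now the original basis set returns under another name of functional: what does PBE0-D3(BJ)/def2-SVP give? Its single point has a barrier that comes to 11.0 kcal/mol above the separated molecules, in electronic energy at PBE0-D3(BJ)/def2-SVP//B3LYP-D3(BJ)/def2-SVP in the gas phase, and a reaction energy of -14.5 kcal/mol between the separate, relaxed molecules of the two sides, in electronic energy at PBE0-D3(BJ)/def2-SVP//B3LYP-D3(BJ)/def2-SVP in the gas phase. From B3LYP-D3(BJ)/def2-SVP to PBE0-D3(BJ)/def2-SVP//B3LYP-D3(BJ)/def2-SVP the barrier, counted from the separated molecules, falls by 4.0 kcal/mol; both barriers are in electronic energy in the gas phase.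

And ωB97X-D/def2-SVP, on that same basis set? The calculation brings a barrier that comes to 18.1 kcal/mol above the separated molecules, in electronic energy at ωB97X-D/def2-SVP//B3LYP-D3(BJ)/def2-SVP in the gas phase, and a reaction energy of -11.3 kcal/mol between the separate, relaxed molecules of the two sides, in electronic energy at ωB97X-D/def2-SVP//B3LYP-D3(BJ)/def2-SVP in the gas phase. From B3LYP-D3(BJ)/def2-SVP to ωB97X-D/def2-SVP//B3LYP-D3(BJ)/def2-SVP the barrier, counted from the separated molecules, rises by 3.1 kcal/mol; both barriers are in electronic energy in the gas phase.

What of ωB97M-V/def2-TZVP, which pairs a further functional with the basis set of B3LYP-D3(BJ)/def2-TZVP? This level yields a barrier that comes to 20.4 kcal/mol above the separated molecules, in electronic energy at ωB97M-V/def2-TZVP//B3LYP-D3(BJ)/def2-SVP in the gas phase, and a reaction energy of -10.6 kcal/mol between the separate, relaxed molecules of the two sides, in electronic energy at ωB97M-V/def2-TZVP//B3LYP-D3(BJ)/def2-SVP in the gas phase. From B3LYP-D3(BJ)/def2-SVP to ωB97M-V/def2-TZVP//B3LYP-D3(BJ)/def2-SVP the barrier, counted from the separated molecules, rises by 5.4 kcal/mol; both barriers are in electronic energy in the gas phase.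

One level remains, M06-2X/6-31G(d), with a basis set of its own: what does it give? Here the step comes out with a barrier that comes to 17.3 kcal/mol above the separated molecules, in electronic energy at M06-2X/6-31G(d)//B3LYP-D3(BJ)/def2-SVP in the gas phase, and a reaction energy of -10.4 kcal/mol between the separate, relaxed molecules of the two sides, in electronic energy at M06-2X/6-31G(d)//B3LYP-D3(BJ)/def2-SVP in the gas phase. From B3LYP-D3(BJ)/def2-SVP to M06-2X/6-31G(d)//B3LYP-D3(BJ)/def2-SVP the barrier, counted from the separated molecules, rises by 2.3 kcal/mol; both barriers are in electronic energy in the gas phase.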